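The forecaster's first thought on this step went to the ring that carries the ether oxygen: `OC[C@H]1c2c(O[C@@H]1[c:10]1c[c:11](Br)[c:12]([O:1][CH2:6][CH:7]=[CH2:4])[cH:2][cH:9]1)ccc(Br)c2>>[CH2:4]([C@H:2]1[C:12](=[O:1])[C:11](Br)=C[C:10](=[CH:9]1)[C@H]1Oc2c([C@@H]1CO)cc(cc2)Br)[CH:7]=[CH2:6]`. The change drawn is a Claisen shift of an allyl aryl ether. Read off the drawing, C4-C2 forms and C6-O1 breaks. In the reactant the ring is a benzene ring; in the product it is a ring with a carbonyl group and two carbon-carbon double bonds, and the allyl double bond has moved from C4-C7 to C7-C6. C11 carries a bromine on both sides, and C10 carries the second ring system. What has to be known before anything can be judged? Three things: how high the barrier stands, and how long each of the two drawn bonds is at the transition state.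

The forecaster reasoned that giving up the benzene ring would be the main source of the barrier. The forecaster expected the bromine on C11 to weaken the carbon-oxygen bond by withdrawing electrons, and it thought this might lower the barrier by a small amount. The forecaster judged the group on C10 to have a minor effect. The forecaster expected a barrier near that of the parent allyl phenyl ether, with perhaps a slight reduction from the bromine. The forecaster pictured both partial bonds as long at the transition state. The forecaster reasoned that bond cleavage should run a little ahead of bond formation, and it concluded that C4-C2 should be slightly longer than C6-O1.

Each of these claims needs a number, and a number needs a stated basis. One convention comes first: barriers count from the minimum on the reactant side, in gas-phase electronic energy, where nothing else is named. Both geometries and energies come from OrbMol v2, a neural network potential.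

So what does the climb cost? The computation returns a barrier of 35.4 kcal/mol. The blind forecast of 36.0 kcal/mol for the barrier came out 0.6 kcal/mol too high. One initial conformer underlies the barrier.

What, then, separates the two sides of the step? Here the answer is a 7.8 kcal/mol reaction energy between the two end minima.

Now the bonds themselves, and a sceptic asks what the word order means here. GFN2-xTB supplied the Wiberg bond orders. The two drawn changes carry C4-C2 with a bond order of 0.36 at the saddle point and C6-O1 with a bond order of 0.32. Which values belong to the ring around C2? The computed structure has C12-C2 with a bond order of 1.19, C2-C9 with a bond order of 1.25 and C9-C10 with a bond order of 1.57. What about the carbonyl carbon? Its neighbours show O1-C12 with a bond order of 1.45 and C12-C11 with a bond order of 1.15. The allyl chain remains to be checked, and there the saddle point has C7-C6 with a bond order of 1.48 and C4-C7 with a bond order of 1.45.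

Bond orders are one measure; what of the distances? For the breaking bond, the calculation sets C6-O1 at 1.44 Å at the reactant end of the path beside C6-O1 of length 2.05 Å in the transition state. The guess of 2.25 Å for C6-O1 proved 0.20 Å too long. The forming bond remains, and the optimised structures show a C4-C2 length of 1.56 Å at the end of the path beside C4-C2 at 2.14 Å in the transition structure. The guess of 2.35 Å for C4-C2 lay 0.21 Å too long. The potential imitates ωB97M-V/def2-TZVPD. The energy of the saddle point was lowered by three tenths of a kcal/mol, to match DFT on related steps.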